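Here is my step: `F[C:8]([CH:6]=[CH2:9])=[CH2:7].CC[CH:2]=[S:1]>>CC[C@@H:2]1[CH2:9][CH:6]=[C:8](F)[CH2:7][S:1]1`. I start with the bonds. C9-C2 forms. C7-S1 forms. C2-S1 drops to a single bond. C9-C6 drops to a single bond. C8-C7 drops to a single bond. C6-C8 rises to a double bond. No atom is lost, and the two molecules end up as one.

Now I walk around the product. S1, C2, C9, C6, C8, C7, and back to S1. That is a ring of six atoms with one sulfur in it. The one double bond in the ring is C6-C8. The fluorine stays on C8. The ethyl group stays on C2. C2 now carries four different neighbours, so it is a stereocentre.

The step drawn here, read from left to right, is a hetero-Diels-Alder reaction of a diene with a thiocarbonyl compound.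

The transition state is endo, with the reacting atoms in a ring of six. What do I still need? How high is this saddle point above the two molecules? Does that figure hold still when the geometries stay fixed and the level of theory changes? Where does the step end?

I fix the convention now: energies are given in electronic energy at ωB97M-V/def2-TZVP//B3LYP-D3(BJ)/def2-SVP in the gas phase and a barrier is counted from the separated molecules, unless something else is named. My saddle point has a barrier of 12.0 kcal/mol at ωB97M-V/def2-TZVP//B3LYP-D3(BJ)/def2-SVP in the gas phase, in electronic energy, above the separated molecules.

That is one figure for one structure. I keep the structures and change the level. Keeping the structures of the saddle point and of the minima on both sides as B3LYP-D3(BJ)/def2-SVP gave them, the barrier in electronic energy above the separated molecules in the gas phase is 5.6 kcal/mol at B3LYP-D3(BJ)/def2-SVP, 8.5 kcal/mol at M06-2X/6-31G(d), 6.3 kcal/mol at PBE0-D3(BJ)/def2-TZVP and 12.0 kcal/mol at ωB97M-V/def2-TZVP.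

I take the shifts in turn, each against the level that made the geometries. Set against B3LYP-D3(BJ)/def2-SVP, M06-2X/6-31G(d)//B3LYP-D3(BJ)/def2-SVP raises the barrier, counted from the separated molecules, by 2.9 kcal/mol; both barriers are in electronic energy in the gas phase. Next, set against B3LYP-D3(BJ)/def2-SVP, PBE0-D3(BJ)/def2-TZVP//B3LYP-D3(BJ)/def2-SVP moves the barrier, counted from the separated molecules, by 0.7 kcal/mol: the two values count as about the same; both barriers are in electronic energy in the gas phase. Four values now stand for one saddle point. I leave them side by side.

Now the end of the path. The step leads to the ring `CC[C@@H]1CC=C(F)CS1`. The path has a reaction energy of -39.0 kcal/mol at B3LYP-D3(BJ)/def2-SVP in the gas phase, in electronic energy, between the minima at the two ends of the path. It also has a reaction energy of -41.7 kcal/mol at ωB97M-V/def2-TZVP//B3LYP-D3(BJ)/def2-SVP in the gas phase, in electronic energy, between the minima at the two ends of the path.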